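`CO[C:8]([CH:6]=[CH2:7])=[CH2:4].O=C[C:2](F)=[CH2:5]`

Look first at what sits on the reacting carbons. A methoxy group sits on C8, an inner carbon of the diene, and C8 is bonded to C6 and to the methylene end C4. On the other molecule, C2 carries a fluorine and a formyl group and is double-bonded to the methylene end C5. Here is the step as drawn: `CO[C:8]([CH:6]=[CH2:7])=[CH2:4].O=C[C:2](F)=[CH2:5]>>CO[C:8]1=[CH:6][CH2:7][CH2:5][C@@:2](F)(C=O)[CH2:4]1`.

As drawn, from left to right, this step is a Diels-Alder reaction.

Which bonds must change? C7-C5 and C4-C2 form, so a six-membered ring closes through C2, C4, C8, C6, C7 and C5. In that ring, C6-C8 rises to a double bond, while C7-C6, C8-C4 and C5-C2 each drop to a single bond. The transition state on this path is exo, with the formyl group s-cis to the C5-C2 double bond.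

What would you predict from the structures alone? The forecaster reasoned that the methoxy group should raise the diene's donating orbital and that the aldehyde should lower the dienophile's accepting orbital. It judged that the small gap between them should keep the barrier down, and that fluorine on C2 should add slightly to it. It reasoned that two pi bonds traded for two sigma bonds should make the step strongly exothermic, and that the aldehyde's lost conjugation should trim this only slightly.

Now to the calculation. Fix the convention before anything else: unless something else is named, an energy here is an electronic energy at ωB97M-V/def2-TZVP on geometries from B3LYP-D3(BJ)/def2-SVP in the gas phase and a barrier is counted from the separated molecules. On that convention you get a 19.1 kcal/mol barrier at ωB97M-V/def2-TZVP//B3LYP-D3(BJ)/def2-SVP in the gas phase, in electronic energy, above the separated molecules. The blind forecast of 16.0 kcal/mol for the barrier in electronic energy above the separated molecules at ωB97M-V/def2-TZVP//B3LYP-D3(BJ)/def2-SVP in the gas phase lies 3.1 kcal/mol under the calculated value.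

From where else can you count? The other zero is the complex that the partners form, which gives a 22.8 kcal/mol barrier at ωB97M-V/def2-TZVP//B3LYP-D3(BJ)/def2-SVP in the gas phase, in electronic energy, above the complex of the two partners. How far apart do the two zeros lie at the level of the geometries? Counted from the complex of the two partners the barrier in electronic energy at B3LYP-D3(BJ)/def2-SVP in the gas phase is 5.9 kcal/mol higher than counted from the separated molecules. Keep basis-set superposition in mind: with a double-zeta basis, partners that sit close use each other's basis functions, so the complex and the saddle point both come out a few kcal/mol too low relative to the separated molecules.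

Now keep the geometries and change the method. On the geometries optimised at B3LYP-D3(BJ)/def2-SVP, the saddle point's and those of the minima on both sides, the barrier in electronic energy above the separated molecules in the gas phase comes to 11.4 kcal/mol at B3LYP-D3(BJ)/def2-SVP, 16.3 kcal/mol at M06-2X/6-311+G(d,p), 14.6 kcal/mol at M06-2X/6-31G(d), 19.2 kcal/mol at ωB97X-D/def2-TZVP and 19.1 kcal/mol at ωB97M-V/def2-TZVP. Set each of these against the geometry's own level. In electronic energy in the gas phase, the change from B3LYP-D3(BJ)/def2-SVP to M06-2X/6-31G(d)//B3LYP-D3(BJ)/def2-SVP raises the barrier, counted from the separated molecules, by 3.2 kcal/mol. Next, in electronic energy in the gas phase, the change from B3LYP-D3(BJ)/def2-SVP to M06-2X/6-311+G(d,p)//B3LYP-D3(BJ)/def2-SVP raises the barrier, counted from the separated molecules, by 4.9 kcal/mol. Then, in electronic energy in the gas phase, the change from B3LYP-D3(BJ)/def2-SVP to ωB97X-D/def2-TZVP//B3LYP-D3(BJ)/def2-SVP raises the barrier, counted from the separated molecules, by 7.8 kcal/mol.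

What happens when a continuum medium surrounds the molecules? Going from the gas phase to a conductor-like polarizable continuum model of toluene at B3LYP-D3(BJ)/def2-SVP, in electronic energy, moves the barrier, counted from the separated molecules, by 0.3 kcal/mol: the two values count as about the same. Next, going from the gas phase to the SMD (solvation model based on density) continuum model of toluene at B3LYP-D3(BJ)/def2-SVP, in electronic energy, moves the barrier, counted from the separated molecules, by 1.0 kcal/mol: the two values count as about the same. Then, going from the gas phase to a conductor-like polarizable continuum model of acetonitrile at B3LYP-D3(BJ)/def2-SVP, in electronic energy, moves the barrier, counted from the separated molecules, by 0.6 kcal/mol: the two values count as about the same. And going from the gas phase to the SMD (solvation model based on density) continuum model of acetonitrile at B3LYP-D3(BJ)/def2-SVP, in electronic energy, lowers the barrier, counted from the separated molecules, by 1.4 kcal/mol.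

Where does the step lead? The step has a reaction energy of -32.4 kcal/mol at B3LYP-D3(BJ)/def2-SVP in the gas phase, in electronic energy, between the minima at the two ends of the path. It also has a reaction energy of -36.5 kcal/mol at ωB97M-V/def2-TZVP//B3LYP-D3(BJ)/def2-SVP in the gas phase, in electronic energy, between the minima at the two ends of the path. You also find a reaction energy of -49.7 kcal/mol at ωB97M-V/def2-TZVP//B3LYP-D3(BJ)/def2-SVP in the gas phase, in electronic energy, between the separate, relaxed molecules of the two sides. The blind forecast of -38.0 kcal/mol for the reaction energy in electronic energy between the separate, relaxed molecules of the two sides at ωB97M-V/def2-TZVP//B3LYP-D3(BJ)/def2-SVP in the gas phase lies 11.7 kcal/mol over the calculated value.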